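The first thought on seeing the structures starts from the drawing itself: `COC[C@H:9](C(=O)OC)[CH2:4][O:6][C:1](C)=[O:7]>>COC[C:9](C(=O)OC)=[CH2:4].C[C:1](=[O:6])[OH:7]`. As drawn, from left to right, this step is an ester pyrolysis (syn elimination of an acid from a carboxylic or carbonic ester).

The forecaster pictured a ring of six atoms in which O7 would reach across to H9 on C9. The drawing fixes who is who in that ring. C9 bears H9, a methoxymethyl group, a methyl ester group and the methylene carbon C4. C4 is joined through O6 to the acetyl carbon C1, and the carbonyl oxygen on C1 is O7. Counted round from the hydrogen, the reacting atoms are H9, C9, C4, O6, C1 and O7. H9-O7 forms, H9-C9 breaks and C4-O6 breaks. C9-C4 rises to a double bond, O6-C1 gains double-bond character and C1-O7 drops to a single bond.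

The forecaster judged that the substitution pattern would matter. The forecaster reasoned that the primary carbon C4 would stabilise positive charge poorly and would keep the barrier high. The methyl ester group on C9 was thought to stabilise negative charge and to make H9 acidic. That acidity should lower the barrier relative to a simple alkyl acetate. The forecaster concluded that the barrier would come out somewhat below that of a plain primary acetate. The same ester group should favour a structure with the hydrogen transfer advanced and C4-O6 only moderately stretched. The forecaster assumed a definite stretched length for each of H9-C9 and C4-O6. The forecaster inferred that the transition state would lie near the middle of the path.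

The optimised saddle point contains the ring of six reacting atoms and has a single imaginary frequency of 902i cm-1. Its height comes next, and the terms of that height need fixing before any figure. Unless the sentence names something else, read every energy as enthalpy at ωB97M-V/def2-TZVP on geometries from B3LYP-D3(BJ)/def2-SVP in the gas phase and every barrier as measured from the minimum at the reactant end of the path. The surrounding medium is one question of method to settle at the outset. The barrier, counted from the reactant at its lowest located minimum, moves by 0.0 kcal/mol on the way from the gas phase into the SMD (solvation model based on density) continuum model of toluene, at B3LYP-D3(BJ)/def2-SVP, in electronic energy: the two values count as about the same. The barrier, counted from the reactant at its lowest located minimum, moves by 0.2 kcal/mol on the way from the gas phase into the SMD (solvation model based on density) continuum model of acetonitrile, at B3LYP-D3(BJ)/def2-SVP, in electronic energy: the two values count as about the same. The spread across methods is the other such question. One set of structures, the saddle point and the minima on both sides as optimised at B3LYP-D3(BJ)/def2-SVP, gives a barrier in enthalpy above the minimum at the reactant end of the path in the gas phase of 34.0 kcal/mol at B3LYP-D3(BJ)/def2-SVP, 37.0 kcal/mol at B3LYP/6-31G(d), 39.0 kcal/mol at M06-2X/def2-TZVP, 34.3 kcal/mol at PBE0-D3(BJ)/def2-TZVP and 37.7 kcal/mol at ωB97M-V/def2-TZVP. The blind forecast of 42.0 kcal/mol for the barrier in enthalpy above the minimum at the reactant end of the path at ωB97M-V/def2-TZVP//B3LYP-D3(BJ)/def2-SVP in the gas phase proved 4.3 kcal/mol too high. The balance between the two ends of the path is an 8.8 kcal/mol reaction energy in enthalpy between the minima at the two ends of the path at ωB97M-V/def2-TZVP//B3LYP-D3(BJ)/def2-SVP in the gas phase.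

How far has the hydrogen moved away from C9 at the saddle point? The path carries the carbon end of the transfer from H9-C9 measuring 1.10 Å at the reactant end of the path to H9-C9 measuring 1.51 Å at the transition state. The forecast of 1.38 Å for H9-C9 proved 0.13 Å too short. And the carbon-oxygen bond on the other side of the ring? Here the path runs from C4-O6 measuring 1.43 Å at the reactant end of the path to C4-O6 measuring 1.75 Å at the transition state. The forecast of 2.05 Å for C4-O6 proved 0.30 Å too long. The oxygen end of the transfer has H9-O7 measuring 1.13 Å, and the path ends with H9-O7 measuring 0.98 Å at the product end of the path. The two departing groups on the C9-C4 axis stand with an angle H9-C9-C4-O6 of 1° at the transition state.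

How is the motion of the imaginary mode shared out among these bonds? Of the stretching of the three forming and breaking bonds in the imaginary mode, H9-C9 makes up 54%. Of the stretching of the three forming and breaking bonds in the imaginary mode, H9-O7 makes up 40%. Of the stretching of the three forming and breaking bonds in the imaginary mode, C4-O6 makes up 5%.

What do the electrons do in the same structure? The bond orders are of Wiberg's kind, in the IAO basis and the charges are IAO charges, at B3LYP-D3(BJ)/def2-SVP. The bond order of H9-C9 at the transition state, 0.29, is smaller than that of C4-O6, 0.55. The new bond to the hydrogen shows an H9-O7 bond order of 0.52 at the transition state. Elsewhere in the ring stand a C9-C4 bond order of 1.22, an O6-C1 bond order of 1.45 and a C1-O7 bond order of 1.38. The hydrogen in transit goes from 0.17 e on H9 at the reactant end of the path to 0.31 e on H9 at the transition state. The oxygen receiving it goes from -0.46 e on O7 at the reactant end of the path to -0.42 e on O7 at the transition state.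

The remaining question is where this structure lies on the path. H9-C9 has made 68% of its change in bond order, while H9-O7 has made 64% of its change in bond order. Set against these, C4-O6 has made 41% of its change in bond order. At the transition state, C4-O6 is less advanced than H9-C9. Along the path H9-C9 and H9-O7 change together. Along the path the bonds change in one stage. The three forming and breaking bonds have made 58% of their change in bond order on average at the transition state. The blind forecast that the transition state would be central holds: the saddle point is central.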